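`CC=[C:8]=[O:6].C[C:2](F)=[C:3]=O`

The bonds that have to be made and broken lie between the labelled atoms C2, C3, C8 and O6 of `CC=[C:8]=[O:6].C[C:2](F)=[C:3]=O>>C/C=[C:8]1\[O:6][C:3](=O)[C@:2]1(C)F`. The step drawn here, read from left to right, is a [2+2] cycloaddition of two ketenes to a 4-alkylidene beta-lactone (the diketene type). One molecule, `CC=[C:8]=[O:6]`, is methylketene: a methyl group stands on a carbon atom that bears one hydrogen, that carbon is double-bonded to C8, and C8 is double-bonded to O6. C8 therefore bears no hydrogen and no substituent of its own. The other molecule, `C[C:2](F)=[C:3]=O`, is a ketene with two substituents on its end carbon: C2 bears a methyl group and a fluorine atom and is double-bonded to C3, and C3 is double-bonded to an unlabelled oxygen atom. Neither molecule carries a formal charge, and each holds two cumulated double bonds. Two bonds form. C2-C8 joins the fluorine-bearing carbon of the substituted ketene to the central carbon of methylketene. C3-O6 joins the central carbon of the substituted ketene to the oxygen atom of methylketene. No bond breaks outright: C2-C3 drops to a single bond, and C8-O6 drops to a single bond. The two remaining double bonds, one from C8 to the carbon that bears the hydrogen and the other from C3 to the unlabelled oxygen atom, are drawn double on both sides of the reaction. New in the product `C/C=[C:8]1\[O:6][C:3](=O)[C@:2]1(C)F` is a four-membered ring of three carbon atoms and one oxygen atom, closed through C2, C8, O6 and C3. C2 is now a stereocentre that bears the methyl group and the fluorine atom, C3 bears a carbonyl oxygen atom outside the ring, and C8 bears an ethylidene group through its double bond outside the ring. The drawing fixes both the configuration at C2 and the geometry of that ethylidene double bond. B3LYP-D3(BJ)/def2-SVP for energies, geometries and harmonic frequencies alike, ideal gases at 298.15 K and 1 atm each; in this class two molecules meet at the saddle point, and barriers count from the separated molecules. A Gibbs free energy of activation adds to the electronic barrier the changes in zero-point energy, thermal enthalpy and, times minus the temperature, entropy. The barrier goes from 10.9 kcal/mol in electronic energy to 24.1 kcal/mol in free energy: by +13.2 kcal/mol. By itself the entropy term is +12.9 kcal/mol: two molecules that moved freely are one unit at the saddle point, and that motion is now vibration. 272 reactions counted for the class: a median correction of +14.0 kcal/mol, four in five between +13.1 kcal/mol and +14.9 kcal/mol; here it lies inside that range. Adding 14.0 kcal/mol to the electronic barrier of each of these reactions gave the one in free energy to within 0.9 kcal/mol in at least four cases in five: the margin to keep. For this reaction the sum is 24.9 kcal/mol, the computed barrier 24.1 kcal/mol: a gap of 0.8 kcal/mol, inside the margin.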